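How high is the barrier when iron passes a hydrogen to this ketone? Let us turn to the drawing.

`C[C@H]1Cc2nc(Nc3cccc(Cl)c3)ncc2[C:1](=[O:2])C1.[FeH2:8]<-1<-2(<-[NH:3](CC[P:7]1(C)C)CC[P]2(C)C)<-[C-]#[O+]>>C[C@H]1Cc2nc(Nc3cccc(Cl)c3)ncc2[C@@H:1]([O-:2])C1.[FeH+:8]<-1<-2(<-[C-]#[O+])<-[P](C)(CC[NH:3]1CC[P:7]2(C)C)C`

The step is the shift of a hydride from a pincer complex of iron to a carbonyl group, as far as the ion pair. An arrow in the drawing is a bond whose two electrons come from the ligand. The two molecules lie together as a single complex at the start. Both geometries and energies were produced by OrbMol v2, which is a neural network potential. On the whiteboard we start with the metal, where H8a and H8b both sit on Fe8. At the start Fe8 carries carbon monoxide and an amine pincer with two dimethylphosphino arms. The nitrogen N3 of that pincer carries H3. On the other partner, C1 is double-bonded to O2 and belongs to a ring fused to a pyrimidine ring, and that pyrimidine carries an amino group bearing a chlorophenyl ring. As drawn, C1-H8a forms while Fe8-H8a breaks. The step ends at an ion pair, in which O2 is held by H3 on N3. Though it is not drawn, at the end H8a is still held by Fe8 as well.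

The forecaster had the structures, the type of step, the method and a remark on the start, and no number. The forecaster read the start as a neutral iron dihydride with H8a and H8b opposite each other, each hydride weakening the bond across from it, which left H8a unusually hydridic. It took the small, electron-rich dimethylphosphino arms to add to that hydricity while leaving the approach to the metal open, and it counted the carbon monoxide as a modest brake that withdrew some density yet helped the metal tolerate a cationic, five-coordinate product. It judged the ketone a good acceptor, as C1 was attached to an electron-poor pyrimidine ring that stabilised developing negative charge on O2. It kept H3 on N3 and let it hydrogen-bond to O2, guiding the approach and holding the ion pair together. Charge separation normally cost a lot in the gas phase, it reasoned, but here the ions stayed in close contact, and H8b partly relieved the vacant site on Fe8 by strengthening its bond to the metal. The forecaster therefore expected a low barrier and a roughly thermoneutral, slightly downhill step. With a hydride this reactive, it pictured a fairly early saddle point, with the bond from Fe8 to H8a stretched only modestly and H8a still far from C1.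

Now we turn to the calculation, and we take the energies first. OrbMol v2 was fitted to ωB97M-V/def2-TZVPD, and a small network taught at this level on like steps corrected the electronic energies. The complex was taken as a singlet throughout. The scale is gas-phase electronic energy, from the first minimum. We find a 7.0 kcal/mol barrier. The start is one located arrangement of the partners, in one conformer, which need not be the lowest. The forecast of 8.0 kcal/mol for the barrier lay 1.0 kcal/mol too high. Counted from the start, the final form is 4.5 kcal/mol higher. On end minus start the forecaster gave -2.0 kcal/mol, which is 6.5 kcal/mol too low. From the end we read a barrier that comes to 2.5 kcal/mol for the way back. In one direction, forward or back, the barrier lies near the error of the method. The electronic energies include no zero-point energy, and a hydrogen moves in this step.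

Let us turn to the geometry. No bond lengths are given for the start and the end, as too few were checked. We begin with the hydrogen in transit. C1-H8a measures 1.58 Å at the saddle point. On C1-H8a in the transition state the forecaster said 1.70 Å, which is 0.12 Å too long. At the transition state Fe8-H8a stands at 1.63 Å. On Fe8-H8a at the transition state the forecaster named 1.65 Å, which is 0.02 Å too long. Next we look at the contact between the partners. At the transition state O2···H3 reads 1.92 Å, and N3-H3 is 1.03 Å at the saddle point. O2-C1 is 1.26 Å at the saddle point. Last, we go around the iron. Fe8-H8b stands at 1.55 Å at the transition state, and Fe8-N3 is 2.07 Å at the transition state. At the transition state Fe8-P7 is 2.20 Å.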